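Take `C[BH-:1](C)/[O+:8]=[CH:3]/Cc1ccccc1F>>C[B:1](C)[O:8][CH2:3]Cc1ccccc1F` and ask which bonds have to be made and broken: H1-C3 has to form, and B1-H1 has to break. As drawn, from left to right, this step is a hydride shift from boron to carbon in the Lewis adduct of a borane and a carbonyl compound.

What is the reactant? You are looking at an aldehyde bound through its oxygen, O8, to boron. B1 carries two methyl groups, H1 and O8, and it bears the formal negative charge. O8 bears the formal positive charge and is joined to C3 by a double bond. And what sits on C3? One hydrogen and a methylene group, and that methylene group links C3 to a benzene ring with a fluorine on the neighbouring ring carbon. Now watch H1: it passes from B1 to C3, and C3-O8 drops to a single bond. What do you get? The product has no formal charges. B1 has three neighbours in it, the two methyl groups and O8. O8 bridges B1 and C3, and C3 carries two hydrogens, the former H1 among them, beside its methylene group.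

Every barrier is taken from the reactant at its lowest located minimum; one level serves throughout, B3LYP-D3(BJ)/def2-SVP, and the energies are electronic; a solvent model enters by single points alone, on the geometries optimised in the gas phase. This step has a barrier of 10.8 kcal/mol in the gas phase and one of 12.2 kcal/mol in a conductor-like polarizable continuum model of toluene; that makes a shift of +1.4 kcal/mol. Taking the 257 counted steps of the class together, this change of medium moves the barrier by +1.5 kcal/mol in the median; +1.1 kcal/mol to +1.9 kcal/mol covers eight of ten steps; this step is one of the counted; it lies within that span. When a further step of the class is taken up, the estimate of the barrier in the conductor-like model of toluene is the value in the gas phase plus 1.5 kcal/mol; the margin that goes with the estimate is 0.4 kcal/mol, the farthest that the span runs from its median; what the margin covers is the shift's spread among the counted steps, not a model's error. With this step's own numbers the rule reads 10.8 kcal/mol plus 1.5 kcal/mol, or 12.3 kcal/mol, and the calculation in the conductor-like model of toluene has 12.2 kcal/mol, and that leaves 0.1 kcal/mol, inside the margin; had nothing been added, 1.4 kcal/mol would lie between the two.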